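How high is the barrier of this step, and is there just one number for it?

Begin with the groups on the reacting atoms in `C/[CH:3]=[CH:2]/[CH:8]=[CH2:1].O=C[C:7](F)=[CH2:4]>>C[C@H:3]1[CH:2]=[CH:8][CH2:1][C@:7](F)(C=O)[CH2:4]1`. In the first molecule, C3 carries a methyl group and C1 is a methylene end, with C8 and C2 lying between them. In the second molecule, C7 carries a fluorine atom and a formyl group, and C4 is a methylene end. C1-C7 forms and C3-C4 forms, so a ring of six atoms closes. C8-C2 rises to a double bond, while C1-C8, C2-C3 and C7-C4 each drop to a single bond. The step drawn here, read from left to right, is a Diels-Alder reaction. The transition state we are looking at is exo, with the formyl group s-cis to the reacting C7-C4 double bond.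

Before any number, what could one say from these structures alone? One would expect both new bonds to form at once. The forecaster reasoned that a fluorine on a reacting carbon would cost a little in the barrier. It expected that carbon to shed some of its stabilization as it pyramidalizes. The forecaster expected the barrier to lie somewhat above an unsubstituted reference because of the fluorine and the quaternary centre being built. Two pi bonds should give way to two sigma bonds, and that should make the reaction strongly downhill. The new quaternary carbon should eat a little of that gain.

Now for a number we can stand on. Energies are given in electronic energy at ωB97M-V/def2-TZVP//B3LYP-D3(BJ)/def2-SVP in the gas phase and a barrier is counted from the separated molecules, unless something else is named. In the calculation this saddle point carries a barrier of 17.5 kcal/mol at ωB97M-V/def2-TZVP//B3LYP-D3(BJ)/def2-SVP in the gas phase, in electronic energy, above the separated molecules. On the barrier, the blind forecast of 22.0 kcal/mol for the barrier in electronic energy above the separated molecules at ωB97M-V/def2-TZVP//B3LYP-D3(BJ)/def2-SVP in the gas phase turned out 4.5 kcal/mol too high.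

That brings us to your second question, since this figure is one of several for the same saddle point. Keep the geometries as they are and change only the level used for the energy. On the geometries optimised at B3LYP-D3(BJ)/def2-SVP, the saddle point's and those of the minima on both sides, the barrier in electronic energy above the separated molecules in the gas phase comes to 10.9 kcal/mol at B3LYP-D3(BJ)/def2-SVP, 10.5 kcal/mol at B3LYP-D3(BJ)/6-31G(d), 14.0 kcal/mol at B3LYP-D3(BJ)/def2-TZVP, 18.2 kcal/mol at ωB97X-D/def2-TZVP and 17.5 kcal/mol at ωB97M-V/def2-TZVP. Now take the levels one at a time against the one that made the geometries. With B3LYP-D3(BJ)/def2-SVP as the reference, B3LYP-D3(BJ)/6-31G(d)//B3LYP-D3(BJ)/def2-SVP moves the barrier, counted from the separated molecules, by no more than 0.4 kcal/mol, in electronic energy in the gas phase: the two values count as about the same. Next, with B3LYP-D3(BJ)/def2-SVP as the reference, B3LYP-D3(BJ)/def2-TZVP//B3LYP-D3(BJ)/def2-SVP gives a barrier, counted from the separated molecules, that is 3.1 kcal/mol higher, in electronic energy in the gas phase. And for the third comparison, with B3LYP-D3(BJ)/def2-SVP as the reference, ωB97X-D/def2-TZVP//B3LYP-D3(BJ)/def2-SVP gives a barrier, counted from the separated molecules, that is 7.3 kcal/mol higher, in electronic energy in the gas phase.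

Where does the step lead? The path ends with a reaction energy of -42.2 kcal/mol at ωB97M-V/def2-TZVP//B3LYP-D3(BJ)/def2-SVP in the gas phase, in electronic energy, between the minima at the two ends of the path. The calculation also has a reaction energy of -36.8 kcal/mol at B3LYP-D3(BJ)/def2-SVP in the gas phase, in electronic energy, between the minima at the two ends of the path. The two sides show a reaction energy of -47.0 kcal/mol at ωB97M-V/def2-TZVP//B3LYP-D3(BJ)/def2-SVP in the gas phase, in electronic energy, between the separate, relaxed molecules of the two sides. The blind forecast of -40.0 kcal/mol for the reaction energy in electronic energy between the separate, relaxed molecules of the two sides at ωB97M-V/def2-TZVP//B3LYP-D3(BJ)/def2-SVP in the gas phase turned out 7.0 kcal/mol too high.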